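`C=[C:8](O)[C:6](C)(C)[C-:4]=[NH2+:9]`

C4-C8 or C8-C6: which bond has to be made and which broken in `C=[C:8](O)[C:6](C)(C)[C-:4]=[NH2+:9]>>C=[C:8](O)[C:4]([NH2:9])=[C:6](C)C`? A class here gathers steps in which the same bonds change; in this step a carbon-carbon bond forms, a carbon-carbon bond breaks, a carbon-carbon single bond becomes a double bond and a carbon-nitrogen double bond becomes a single bond; its fellow members are steps that start from one molecule, from a public data set, recomputed here. The sorting looks at the changing bonds and at which of them share an atom, at nothing beyond in the molecule; the members hold up to 9 non-hydrogen atoms.

What is the reactant? It is one open-chain molecule with two formal charges that cancel: a negative charge on C4 and a positive charge on N9. N9 carries two hydrogens and is joined to C4 by a double bond.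

What sits at the three reacting carbons? C4 is bonded to N9 and C6 alone. C6 is a quaternary carbon, with two methyl groups besides C4 and C8. C8 carries a hydroxyl group and a methylene end, joined to it by a double bond.

What becomes of each bond? C4-C8 forms and C8-C6 breaks. C4-N9 drops to a single bond, and C4-C6 rises to a double bond.

What shape do the reacting atoms take at the saddle point? C4, C6 and C8 form a ring of three atoms there, and N9 lies outside it.

What is the product? It is a neutral diene in which C4 bears an amino group, C8 and a double bond to C6.

In this class one molecule passes through the saddle point; its barriers here are measured from the minimum at the reactant end of the path, at B3LYP-D3(BJ)/def2-SVP, gas phase, on that level's own geometries and harmonic frequencies. No vibration is ever at rest; what all of them keep at absolute zero is the zero-point energy, and its change enters the barrier. This step's barrier goes from 34.5 kcal/mol in electronic energy to 31.9 kcal/mol with zero-point energy: by -2.6 kcal/mol. 114 steps counted for the class: a median correction of -1.7 kcal/mol, four in five between -2.2 kcal/mol and -1.3 kcal/mol; this step's correction lies under that range. A margin of 0.5 kcal/mol around the electronic barrier less 1.7 kcal/mol took in at least four in five of these steps: keep it for a further step. 34.5 kcal/mol less 1.7 kcal/mol leaves 32.8 kcal/mol; computed: 31.9 kcal/mol; the gap, 0.9 kcal/mol, lies outside the margin.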